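Start with the bonds, and read them off this reaction: `[n:1]1[c:6](C)[n:9][n:7][c:5](-c2ccc(cc2)C(Nc2ccc(-c3sc4nnc(C)n4n3)cc2)=O)[n:8]1.C1[CH:3]=[CH:2]C1>>Cc1n2nc(-c3ccc(NC(=O)c4ccc(cc4)[C@@:5]45[C@@H:3]6CC[C@@H:2]6[C@:6]([N:9]=[N:7]4)(C)[N:1]=[N:8]5)cc3)sc2nn1`. The new bonds are C5-C3 and C6-C2, and no bond breaks in the drawing. What else changes between the two sides? C3-C2 drops to a single bond. In the product N9-N7 and N8-N1 are double bonds, while N7-C5, C5-N8, C6-N9 and C6-N1 are single bonds.

The drawing shows a cycloaddition of an alkene to a tetrazine, as far as the bicycle that still holds nitrogen.

Now look at what stands on the reacting atoms. In the substrate, C5 and C6 are ring carbons, with N7 and N9 between them on one side and N8 and N1 on the other. C5 carries a benzene ring, and that ring bears the amide carbonyl. C6 carries a methyl group. In the cyclobutene, C2 and C3 are the two carbons of the double bond, and each carries one hydrogen. You can see, then, that the two ring carbons of the substrate carry different groups. A neural network potential named OrbMol v2 supplied both energies and geometries. The potential imitates ωB97M-V with def2-TZVPD. A small network trained on like steps at the potential's target DFT level corrected both geometries and energies.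

What does that leave open? Do the two new bonds have the same length at the saddle point, or is one of them shorter? Which partner gives up electrons? The drawing gives you no distances. For those you need the optimised structure: C6-C2 in the transition state, 2.12 Å, is shorter than C5-C3, 2.18 Å. And in the product? There the new bonds measure a C5-C3 distance of 1.55 Å at the path's end and a C6-C2 distance of 1.54 Å in the path's last minimum.

Before we turn to the electrons, note that the charges and the Wiberg bond orders are those of GFN2-xTB. What do the new bonds look like in those terms? The saddle point has a bond order of 0.31 for C6-C2 in the transition state and a bond order of 0.28 for C5-C3. On the cyclobutene side you find a bond order of 1.52 for C3-C2. What about the two nitrogen pairs, the double bonds of the product? They show a bond order of 1.54 for N9-N7 at the transition state and a bond order of 1.54 for N8-N1. The ring bonds at C5 show a bond order of 1.23 for N7-C5 and a bond order of 1.24 for C5-N8. Those at C6 show a bond order of 1.23 for C6-N9 and a bond order of 1.23 for C6-N1.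

So which partner gives? The cyclobutene has given up electron density at the saddle point, and the substrate has taken up electron density at the saddle point.

Now the energies. For these, the scale is gas-phase electronic energy, from the separate molecules. How high is the climb? The calculation finds an activation barrier of 8.1 kcal/mol. And the product side? Computed for the whole step, there is an energy change of -29.9 kcal/mol, between the separate, relaxed molecules of the two sides. One initial conformer stands behind the barrier.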